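Which alkyne carbon bonds to the oxygen of the nitrile oxide, and how high is the barrier each way?

Let us start with what is drawn. In `Clc1cccc([C:6]#[N+:8][O-:5])c1` the carbon C6 carries the chloro-substituted aryl ring and is joined to N8, and N8, with its positive formal charge, is joined to O5, with its negative one. In `C[C:4]#[C:2]Br` the triple bond runs between C4, which carries a methyl group, and C2, which carries the bromine. Both ends of the nitrile oxide unit, C6 and O5, must find a partner on the alkyne, and the two alkyne carbons differ. That gives a fork with two branches.

On the first branch the bromo-bearing carbon ends up at oxygen, and we will call it the bromo-bearing carbon at oxygen path: `Clc1cccc([C:6]#[N+:8][O-:5])c1.C[C:4]#[C:2]Br>>C[c:4]1[c:6](-c2cccc(Cl)c2)[n:8][o:5][c:2]1Br`. Here C6-C4 and O5-C2 form. Reading round the new ring, C4 keeps its methyl group and is joined to C6 and C2, while C2 keeps its bromine and is joined to O5. On the second branch, the bromo-bearing carbon at carbon path, the pairing is crossed: `Clc1cccc([C:6]#[N+:8][O-:5])c1.C[C:4]#[C:2]Br>>C[c:4]1[o:5][n:8][c:6](-c2cccc(Cl)c2)[c:2]1Br`. Here C6-C2 and O5-C4 form. Now the bromine stands on the ring carbon joined to C6, and the methyl group stands on the ring carbon joined to O5. Each drawn product has a ring of five atoms: C6, N8, O5 and the two alkyne carbons.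

Let us first hear what a forecaster made of the drawings alone. The forecaster reasoned that C6 would act as the accepting end of the nitrile oxide and O5 as its donor end. It reasoned that the bromine would donate lone-pair density into the triple bond, and that this density would land on the remote carbon C4. The forecaster thought that C4 would then be the nucleophilic end, while C2 would be left comparatively electron-poor. The forecaster argued that the natural match would be C6 with C4 and O5 with C2. It judged that bromine beside the aryl ring would be a penalty, and that bromine beside the small oxygen would avoid it. The forecaster expected that the bromo-bearing carbon at oxygen path would have the lower barrier, and that the electronic bias and the penalty beside the aryl ring would each add a comparable amount to the gap.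

Now for the calculation: the level is ωB97M-V/def2-TZVP//B3LYP-D3(BJ)/def2-SVP in the gas phase, the energies are given in electronic energy and a barrier is counted from the separated molecules, unless something else is named. Concerning the two barriers, the blind forecast that the bromo-bearing carbon at oxygen path would have the lower barrier does not hold: the barrier in electronic energy above the separated molecules at ωB97M-V/def2-TZVP//B3LYP-D3(BJ)/def2-SVP in the gas phase on the bromo-bearing carbon at carbon path, 15.5 kcal/mol, is lower than that on the bromo-bearing carbon at oxygen path, 17.8 kcal/mol. The blind forecast of 2.5 kcal/mol for the gap by which the bromo-bearing carbon at oxygen path would lie below the other, both barriers taken in electronic energy above the separated molecules at ωB97M-V/def2-TZVP//B3LYP-D3(BJ)/def2-SVP in the gas phase, came out 4.8 kcal/mol too large.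

Let us walk up each path to its transition state. On both, the reacting atoms form a ring of five atoms. To follow the new bonds we need a yardstick: the bond orders are of Wiberg's kind, in the IAO basis, at B3LYP-D3(BJ)/def2-SVP. Start with the first branch: C6-C4 has covered 20% of the way to its product bond order at the transition state of the bromo-bearing carbon at oxygen path, and O5-C2 has covered 18% of the way to its product bond order. At the transition state of the bromo-bearing carbon at oxygen path, C6-C4 and O5-C2 are about equally far along. Turning to the second branch, C6-C2 has covered 20% of the way to its product bond order at the transition state of the bromo-bearing carbon at carbon path, and O5-C4 has covered 17% of the way to its product bond order. C6-C2 and O5-C4 are about equally far along at the transition state of the bromo-bearing carbon at carbon path. And where does each saddle point sit along its path? The transition state is early in both paths.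

With both structures in view, we can put the paths side by side. The bromo-bearing carbon at carbon path is favoured over the bromo-bearing carbon at oxygen path, of the paths computed. Put as a number, the barrier in electronic energy above the separated molecules at ωB97M-V/def2-TZVP//B3LYP-D3(BJ)/def2-SVP in the gas phase of the bromo-bearing carbon at oxygen path lies 2.3 kcal/mol above that of the bromo-bearing carbon at carbon path.

What tells the two transition states apart in their bonds? The two paths are about the same in the mean share of their change in bond order that the two forming bonds have made and the synchronicity, all at the transition state. What does differ is the ring each path closes, with bromine on the carbon joined to O5 in one and on the carbon joined to C6 in the other. For those two ring products, the reaction energy in electronic energy between the separate, relaxed molecules of the two sides at ωB97M-V/def2-TZVP//B3LYP-D3(BJ)/def2-SVP in the gas phase on the bromo-bearing carbon at carbon path, -87.9 kcal/mol, is lower than that on the bromo-bearing carbon at oxygen path, -85.5 kcal/mol. Beside these figures stands a second pair of barriers: the barrier in electronic energy above the separated molecules at B3LYP-D3(BJ)/def2-SVP in the gas phase on the bromo-bearing carbon at carbon path, 11.6 kcal/mol, is lower than that on the bromo-bearing carbon at oxygen path, 14.4 kcal/mol.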